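At the reactant end of the path no bond has started to change, and the molecule is `O=[C:1]1[O:7][C@H:9]2[CH:8]=[CH:4][C@:6]1(F)[CH:5]=[C:3]2c1cccs1`. Its skeleton is bicyclic: two bridgehead atoms, C6 and C9, are linked by three bridges of two atoms each. One bridge is C1 and O7, the carbonyl carbon and the ring oxygen of a cyclic ester, with C1 on C6 and O7 on C9. The second bridge is C4 and C8, joined by a double bond. The third is C5 and C3, also joined by a double bond.

What becomes of this skeleton? The step as drawn runs `O=[C:1]1[O:7][C@H:9]2[CH:8]=[CH:4][C@:6]1(F)[CH:5]=[C:3]2c1cccs1>>O=[C:1]=[O:7].F[c:6]1[cH:4][cH:8][cH:9][c:3](-c2cccs2)[cH:5]1`. The step drawn here, read from left to right, is a retro-Diels-Alder loss of carbon dioxide from the bicyclic adduct of a 2-pyrone and an alkyne.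

Which bonds go? Two bonds break, C6-C1 and C9-O7. These are the two links that hold the ester bridge to the bridgeheads. The bridge leaves as one unit, C1 with O7 and the carbonyl oxygen. O7-C1 rises to a double bond, and the unit that departs is `O=C=O`.

What stays behind? The six carbons C6, C4, C8, C9, C3 and C5, in that order around the ring, make up the benzene ring of `F[c:6]1[cH:4][cH:8][cH:9][c:3](-c2cccs2)[cH:5]1`. The bonds C6-C4, C6-C5, C8-C9 and C9-C3 are single in the reactant and belong to the benzene ring in the product. C4-C8 and C5-C3, double in the reactant, belong to it as well.

What do the reacting atoms carry? C6 bears fluorine, and the fluorine stays on C6 in the product. C9 bears one hydrogen. C3, the neighbour of C9, bears a thiophene ring, joined through a carbon next to its sulfur. C5 stands between C6 and C3 and bears one hydrogen, as do C4 and C8. C1 bears only its two oxygens. C6 and C9 are the two stereocentres of the drawing, and the product has none.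

How far have C6-C1 and C9-O7 come on their way to breaking at the saddle point, and where does this step stand among the steps of its class?

How far a bond has come means the share that it has made of its change in Wiberg bond order between the path's two ends; energies are electronic, at B3LYP-D3(BJ)/def2-SVP, in the gas phase, counted from the minimum at the reactant end of the path. The step has a barrier of 14.9 kcal/mol and a reaction energy of -55.6 kcal/mol. At the saddle point C6-C1 measures 1.78 Å (bond order 0.59) and C9-O7 measures 1.89 Å (bond order 0.48). The 372 steps of its class, computed alike, have a median of 39% for how far the two breaking bonds have come at the saddle point, and eight of ten lie between 36% and 41%; here it is 39% on the mean: this step lies inside that span. Of these steps the half with a reaction energy of -53.4 kcal/mol or under has its saddle points at a median of 39%, the other half at 39%: within a point of each other: in this class the two halves do not part; this step is of the more downhill half. Three classes, computed alike and ordered by their median reaction energies, each with that median and, behind it, the median of how far the bonds have come at its saddle points: this step's class, 372 steps: -53.4 kcal/mol, 39%; a ring closure of an alpha-diazoimine to a 1,2,3-triazole, 88 steps: -20.4 kcal/mol, 20%; a loss of carbon dioxide from a 4-alkylidene beta-lactone to an allene, 60 steps: -3.3 kcal/mol, 61%. Of every 100 steps of this step's class 0 have the bond in C6-C1's place further along at the saddle point, 83 the one in C9-O7's place, and in 17 the two are level or no call can be made; in this step C9-O7 is the further along. Within 3 points of the median of this step's class: there lie eight of ten or more of its steps, and so much a next step of the class has to allow for.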